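Drawn with its labels, the step is `COC(=O)C[NH2+:7][BH3-:5].C/[CH:2]=[N:8]/C>>COC(=O)C[NH:7][BH2:5].C[CH2:2][NH:8]C`. The step drawn here, read from left to right, is a transfer of two hydrogens from an amine borane to an imine. Nitrogen N7 of the amine borane carries four substituents: boron B5, the named hydrogen H7, a second hydrogen, and a methylene group that joins it to the carbonyl carbon of a methyl ester. N7 bears a formal positive charge. B5, which holds H5 and two further hydrogens, bears a formal negative charge. The imine has a carbon-nitrogen double bond, C2-N8, with a methyl group and one hydrogen on C2 and a methyl group on N8. On the product side, H5 has passed from B5 to C2: B5-H5 breaks and H5-C2 forms. H7 has passed from N7 to N8: H7-N7 breaks and H7-N8 forms. C2-N8 drops to a single bond. C2 now carries two hydrogens, a methyl group and N8, and N8 carries the former H7, a methyl group and C2; this product is the amine ethyl(methyl)amine. In the boron-containing product, N7 holds one hydrogen, the methylene group and B5, and B5 holds two hydrogens. Both products are drawn with no formal charges. Each reaction energy is taken between the separate, relaxed molecules of the two sides; only the level of the energy changes: the geometries are those of B3LYP-D3(BJ)/def2-SVP; all energies are electronic energies in the gas phase. For this step the calculation gives a reaction energy of -25.6 kcal/mol at M06-2X/def2-TZVP and of -24.4 kcal/mol at ωB97M-V/def2-TZVP, a shift of +1.2 kcal/mol. For this class (127 counted steps), the shift has its median at +1.2 kcal/mol; +0.8 kcal/mol to +1.6 kcal/mol holds eight of ten; among those counted, this step lies inside that span. On a further step of the class, add 1.2 kcal/mol to the value at M06-2X/def2-TZVP, and the result estimates its reaction energy at ωB97M-V/def2-TZVP, usually to within 0.4 kcal/mol, that span's farthest reach from its median; that margin is on the change of level alone. On this step -25.6 kcal/mol plus 1.2 kcal/mol gives -24.4 kcal/mol, which is the value computed at ωB97M-V/def2-TZVP to the tenth.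

How often such an estimate holds was counted on some computed cases of the class; for further cases it may hold less often.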